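`Fc1cc(F)cc([C:3]([CH:6]=[C:7]=[O:10])=[O:2])c1.FC(F)(F)[CH:4]=[O:9]>>Fc1cc(F)cc([C:3]2=[CH:6][C:7](=[O:10])[O:9][C@H:4](C(F)(F)F)[O:2]2)c1`

`Fc1cc(F)cc([C:3]([CH:6]=[C:7]=[O:10])=[O:2])c1.C[CH:4]=[O:9]>>C[C@H:4]1[O:2][C:3](c2cc(F)cc(F)c2)=[CH:6][C:7](=[O:10])[O:9]1`

One class holds both reactions shown: taken from left to right as drawn, either one is a [4+2] cycloaddition of an alpha-oxoketene with a carbonyl compound to a 1,3-dioxin-4-one.

A single swap separates the two drawings: the trifluoromethyl member has a trifluoromethyl group on C4, and the methyl member has a methyl group there. On the left-hand side of each reaction stand two molecules. One is common to both members, the alpha-oxoketene: an aryl ketone with two fluorines on its ring, whose carbonyl carbon C3 holds O2 and is joined to C6, and C6 carries the ketene chain through C7 to O10. The other is an aldehyde, with C4 double-bonded to O9. On the right-hand side stands one molecule, built on a ring that runs O2, C3, C6, C7, O9, C4 and back to O2. Two bonds are new, O2-C4 and C7-O9, and they close that ring. No atom loses its link to a neighbour outright; what is gone is double bonds. O2-C3 drops to a single bond, C4-O9 drops to a single bond, and C6-C7 drops to a single bond, while C3-C6 rises to a double bond. The swapped group stands directly on C4, an atom whose bonds change, on both sides. On the left-hand side C4 is the aldehyde carbon, bearing the group and a hydrogen. On the right-hand side C4 is the ring carbon between O2 and O9, and the group hangs from the ring there.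

A reaction energy is, for both members, the difference between the separate, relaxed molecules of the two sides, left-hand side subtracted from right-hand side; the four reaction energies are electronic energies, computed for the gas phase; reactants and products keep the structures optimised at B3LYP-D3(BJ)/def2-SVP, at whichever level their energy is computed; lower means further towards the negative; at 1.0 kcal/mol or less apart, two reaction energies are too close to call.

For the reaction energy at B3LYP-D3(BJ)/def2-SVP the calculation returns -35.8 kcal/mol for the trifluoromethyl member and -34.3 kcal/mol for the methyl member; the two differ by 1.5 kcal/mol, with the trifluoromethyl member the lower.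

At B3LYP-D3(BJ)/def2-TZVP the trifluoromethyl member shows a reaction energy of -28.1 kcal/mol, the methyl member one of -27.5 kcal/mol, 0.6 kcal/mol from each other: no lower member is named.

The difference, the methyl member's reaction energy less the trifluoromethyl member's, is itself a reaction energy: that of a formal exchange, the methyl member's reaction run forwards and the trifluoromethyl member's run backwards.

The trifluoromethyl member's reaction energy shifts by +7.7 kcal/mol between B3LYP-D3(BJ)/def2-SVP and B3LYP-D3(BJ)/def2-TZVP; the methyl member's shifts by +6.8 kcal/mol; with its sign, the difference is +1.5 kcal/mol before and +0.6 kcal/mol after the change, 0.9 kcal/mol apart.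

Within the class (824 counted pairs from 468 reactions), signs aside, the median is 7.5 kcal/mol for a reaction energy's shift and 0.5 kcal/mol for a difference's change, and 1.0 kcal/mol bounds the change in eight pairs out of ten; a lower member is named at B3LYP-D3(BJ)/def2-SVP in 551 pairs; at B3LYP-D3(BJ)/def2-TZVP that member stays lower in 502, gives way in none, and the call is too close in 49; this pair is part of that count.

Given a further pair from this class, take the difference as it stands at B3LYP-D3(BJ)/def2-SVP and use that value at B3LYP-D3(BJ)/def2-TZVP: eight pairs out of ten stay within 1.0 kcal/mol; of the 551 ranked pairs the ranking survives in 502; for a single reaction energy the median shift is 7.5 kcal/mol, two times the difference's 0.5 kcal/mol or more; what is measured is the change of level, not the error of either level.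

This pair's own difference changes by 0.9 kcal/mol between the two settings, within the rule's 1.0 kcal/mol; at B3LYP-D3(BJ)/def2-SVP the lower reaction energy belongs to the trifluoromethyl member; at B3LYP-D3(BJ)/def2-TZVP the call is too close.

How often such an estimate holds was counted on some computed cases of the class; for further cases it may hold less often.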